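`C[C:5](C)=[S+:4][O-:1].FC(F)(F)c1ccc([C:3]#[CH:7])cc1`

Two methyl groups sit on C5, and a phenyl ring with a trifluoromethyl group para to the alkyne sits on C3, in the reaction `C[C:5](C)=[S+:4][O-:1].FC(F)(F)c1ccc([C:3]#[CH:7])cc1>>C[C:5]1(C)[S:4][O:1][C:3](c2ccc(C(F)(F)F)cc2)=[CH:7]1`.

As drawn, from left to right, this step is a 1,3-dipolar cycloaddition of a sulfine (a thiocarbonyl oxide) to an alkyne.

The sulfine `C[C:5](C)=[S+:4][O-:1]` is a chain of three heavy atoms, C5, S4 and O1, with a double bond C5-S4, a formal positive charge on S4 and a formal negative charge on O1. Its carbon end is fully substituted and bears no hydrogen. The partner `[CH:7]#[C:3]c1ccc(C(F)(F)F)cc1` is a terminal alkyne with the triple bond C3-C7. Its two ends differ: C7 carries a hydrogen and C3 carries the aryl ring. The right-hand side is one neutral molecule, `C[C:5]1(C)[CH:7]=[C:3](c2ccc(C(F)(F)F)cc2)[O:1][S:4]1`, built on a five-membered ring of C5, S4, O1, C3 and C7.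

Two bonds form. C5-C7 joins the dimethyl-substituted carbon of the sulfine to the hydrogen-bearing end of the alkyne, and O1-C3 joins the oxygen of the sulfine to the aryl-bearing end. The drawing thus fixes one orientation of the two molecules, with the aryl ring on the ring carbon bonded to oxygen. C5-S4 drops to a single bond, which leaves C5 with four single bonds in the product. The triple bond C3-C7 of the alkyne appears as the ring's double bond. Neither S4 nor O1 carries a formal charge on the product side.

A single level serves throughout, B3LYP-D3(BJ)/def2-SVP in the gas phase, for geometries and harmonic frequencies too; throughout this class two molecules become one; the two reaction energies told here are taken between the separate, relaxed molecules of the two sides, as the product side's energy less the reactant side's.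

The electronic reaction energy of this step, -60.1 kcal/mol, becomes -56.1 kcal/mol with zero-point energy: the correction amounts to +4.0 kcal/mol.

The correction is a change in zero-point energy, the energy that every vibration keeps even at absolute zero: one molecule made from two has more vibrations than the two had together.

Over 22,029 computed steps of every class in which two molecules become one (up to 28 non-hydrogen atoms), +4.5 kcal/mol is the median correction, and from +3.4 kcal/mol to +5.6 kcal/mol lie four in five; without a class to go by, the estimate is the electronic reaction energy plus 4.5 kcal/mol, give or take 1.1 kcal/mol. That margin comes from the classes counted, most of them cycloadditions, and holds less often outside them.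

Narrowed to this class (679 counted steps) the median correction is +4.3 kcal/mol and four in five fall between +3.8 kcal/mol and +4.8 kcal/mol; this step lies inside that range.

With the class known, add 4.3 kcal/mol to a further step's electronic reaction energy to get the one with zero-point energy, with a margin of 0.5 kcal/mol, that range's farthest reach from its median; the two margins come from how far the corrections scatter; the error of the level itself is in neither.

Here the rule by the count of molecules yields -55.6 kcal/mol and the calculation -56.1 kcal/mol: a gap of 0.5 kcal/mol, inside that rule's margin of 1.1 kcal/mol.

Worked with the class's median, -60.1 kcal/mol plus 4.3 kcal/mol comes to -55.8 kcal/mol, 0.3 kcal/mol from the computed -56.1 kcal/mol, inside the class's margin of 0.5 kcal/mol; the nearer estimate is the class's. Oxidised sulfur needs a larger basis than def2-SVP. With the geometries unchanged, a better level, ωB97M-V/def2-TZVP, gives this step an electronic reaction energy of -48.8 kcal/mol.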